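I read the structures. In `O=[C:3]=[CH:2]Cl`, C2 carries a chlorine and a hydrogen, and it is double bonded to C3. C3 is the carbonyl carbon of that ketene, with its own oxygen on it. In `CC(Cl)=[C:1]=[O:4]`, C1 is the central carbon of the cumulene. O4 is double bonded to C1. The carbon next to C1 carries a chlorine and a methyl group. So a chlorine sits on C2, and another sits one atom away from C1. I commit to those labels.

Now the bonds. Two bonds must form: C2-C1 and C3-O4. C2-C3 drops to a single bond. C1-O4 drops to a single bond. The carbon bearing the methyl group and the chlorine stays double bonded to C1. I check this against the drawn product, `C/C(Cl)=[C:1]1/[C@H:2](Cl)[C:3](=O)[O:4]1`. The drawn product holds a four-membered ring with one oxygen in it. The oxygen on C3 stays a carbonyl oxygen.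

As drawn, from left to right, this step is a [2+2] cycloaddition of two ketenes to a 4-alkylidene beta-lactone (the diketene type).

What should happen on these structures? The forecaster reasoned that C2 would act as the nucleophilic end of its cumulene. It reasoned that C1 would act as the electrophilic centre. The forecaster concluded that this would be a pairing of nucleophile and electrophile, and it expected a strongly asynchronous event. The approach of C2 to C1 should be the decisive event. That attack should build up negative charge on the oxygen of the attacked ketene. The forecaster pictured O4 swinging in to close onto C3 only once C2-C1 was largely established. The chlorine on C2 was expected to raise the cost of the attack somewhat. The chlorine next to C1 should make C1 a better electrophile. The forecaster inferred a value for the barrier from these two effects. It expected a central transition state, with C2-C1 partly formed and C3-O4 still long. A path in two stages was expected too, with a distinct second phase in which the ring would close through O4.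

Now I walk the path in the calculation. I need a reference for the energies and for the bonds. Barriers are counted from the complex of the two partners; unless something else is named they are given in electronic energy, in the gas phase, at B3LYP-D3(BJ)/def2-SVP. Bond orders are Wiberg bond orders in the IAO basis.

I take a point on the way up and look at both new bonds there. 26% into the stretch of the path in which the bonds change, the electronic energy at B3LYP-D3(BJ)/def2-SVP in the gas phase stands at 18.1 kcal/mol above the complex of the two partners; C2-C1 is 2.05 Å long (bond order 0.32), C3-O4 is 2.41 Å long (0.09).

Where does the summit lie? The transition state lies at 32% of the stretch of the path in which the bonds change. The blind forecast that the transition state would be central does not hold: judged by how far the bond changes have come, the transition state is early.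

How high is it? The climb comes out as an 18.9 kcal/mol barrier in electronic energy above the complex of the two partners at B3LYP-D3(BJ)/def2-SVP in the gas phase. Next to it stands a 19.3 kcal/mol barrier in electronic energy above the complex of the two partners at ωB97M-V/def2-TZVP//B3LYP-D3(BJ)/def2-SVP in the gas phase. On the height, the blind forecast of 22.0 kcal/mol for the barrier in electronic energy above the complex of the two partners at B3LYP-D3(BJ)/def2-SVP in the gas phase was 3.1 kcal/mol too high.

Do the two bonds change side by side, or one after the other? I look at the summit, then at each bond on its own. C2-C1 is further along than C3-O4 at the transition state. C2-C1 is half changed at 35% of the stretch of the path in which the bonds change. C3-O4 is half changed at 62% of that stretch. As to the sequence, the blind forecast that C2-C1 would change before C3-O4 along the path holds: along the path C3-O4 lags behind C2-C1.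

How many stages does the path run in? The forecast that the path would run in two stages does not hold: the path runs in one stage.

I go on to the far end of the stretch and look at the same two bonds. 100% into the stretch of the path in which the bonds change, the electronic energy at B3LYP-D3(BJ)/def2-SVP in the gas phase stands at 17.8 kcal/mol below the complex of the two partners; C2-C1 is 1.52 Å long (bond order 0.96), C3-O4 is 1.42 Å long (0.92).

The point at 100% of that stretch is not the path's end: its energy stands 16.8 kcal/mol above the minimum at the product end of the path. The calculation gives a reaction energy of -34.6 kcal/mol in electronic energy between the minima at the two ends of the path at B3LYP-D3(BJ)/def2-SVP in the gas phase.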